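The groups around the reacting atoms can be read from the step as drawn: `C(CC(=O)N[C@H]1[C@@H]2N(C1=O)C(=C(C)CS2)C(=O)OC[C:6]#[CH:9])c1ccc(Cl)cc1.O(c1ccc([N:2]=[N+:7]=[N-:4])cc1)C>>c1(ccc(cc1)OC)-[n:2]1[n:7][n:4][cH:9][c:6]1COC(C1=C(C)CS[C@H]2N1C(=O)[C@H]2NC(=O)CCc1ccc(cc1)Cl)=O`. On the substrate, C9 is the terminal alkyne carbon and carries one hydrogen. Its neighbour C6 carries a methylene group, and that methylene is bound to the oxygen of an ester group on the sulfur-containing ring system. On the anisyl azide, N2 carries the aryl ring with its para methoxy group, N7 is the central nitrogen and N4 is the terminal one.

Which bonds have to form? C9-N4 forms and C6-N2 forms, so C6, C9, N4, N7 and N2 close into a ring. The drawing shows a cycloaddition of an azide to a terminal alkyne that gives the 1,5-triazole.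

How high should the barrier be? The forecaster had the drawings, the changing bonds, the method and what was asked, and no number. The forecaster reasoned that the alkyne was essentially unactivated because the methylene and oxygen link insulated it from the ester group. It reasoned that the cost of bending both partners would make up the bulk of the barrier. The forecaster judged that contacts between the partners would be partly lost at the saddle point and should add to the barrier. The forecaster thought this regiochemistry might raise the value slightly.

Where should the forming bonds stand? The forecaster expected C9 and N4 to come closer to each other than C6 and N2. It reasoned that the substituent on C6 would press against the aryl-bearing N2 and hold that contact longer. The neural network potential OrbMol v2 provided energies and geometries. The potential was built to copy ωB97M-V/def2-TZVPD. A small network taught on similar steps at the potential's target DFT level corrected geometries and energies alike.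

What does the transition state look like? The optimised structure shows C9-N4 at 2.05 Å and C6-N2 at 2.20 Å at the saddle point. The forecast of 2.06 Å for C9-N4 proved 0.01 Å too long. The guess of 2.24 Å for C6-N2 proved 0.04 Å too long.

How far have the bonds changed there? GFN2-xTB supplied charges and Wiberg bond orders. The two forming bonds appear as C9-N4 with a bond order of 0.32 at the saddle and C6-N2 with a bond order of 0.23. Beside them stand C9-C6 with a bond order of 2.56 and N7-N4 with a bond order of 2.04. Which partner gives electrons? The substrate has given up electron density at the transition state, and the anisyl azide has taken up electron density at the transition state.

How high is the barrier? Barriers count from the two partners' complex, as gas-phase electronic energy. This step has a barrier that comes to 26.1 kcal/mol. The blind guess of 22.5 kcal/mol for the barrier turned out 3.6 kcal/mol too low. One arrangement and conformer of the partners was followed, and a lower one may exist.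

What about the product? Its ring has C9-N4 measuring 1.35 Å at the end of the path and C6-N2 measuring 1.36 Å at the path's end. For the step as a whole the computation gives a reaction energy of -64.8 kcal/mol between the minima at either end.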